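One bond has to be made and none has to be broken in `C/[C:4]([CH-:5][N+:8]#[C:2]C1OCCO1)=[N:3]\C1CC1>>C[c:4]1[cH:5][n:8][c:2](C2OCCO2)[n:3]1C1CC1`: C2-N3 forms. As drawn, from left to right, this step is a ring closure of a C-imidoyl nitrile ylide to an imidazole.

I read the left side as I read any starting material. C2 carries the dioxolane ring and is triply bonded to N8, which bears the formal plus charge. N8 is joined to C5, the carbon with one hydrogen and the formal minus charge. C5 is joined to C4, which carries a methyl group and is double-bonded to N3, and N3 carries the cyclopropyl ring. So the chain runs C2, N8, C5, C4, N3, and joining its two ends closes a five-membered ring. In the same step C2-N8 drops from a triple to a double bond, C4-N3 drops to a single bond and C5-C4 gains double-bond character. The product is neutral, with both formal charges gone.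

How high is the pass on the way to that ring? And when a chemist asks for "the barrier", which number is meant, given that one saddle point can be quoted in several kinds of energy?

The setting, unless another is named: electronic energy, ωB97M-V/def2-TZVP//B3LYP-D3(BJ)/def2-SVP, the gas phase, with a barrier measured from the reactant at its lowest located minimum. Counted that way, the closure has a barrier of 4.7 kcal/mol above the reactant at its lowest located minimum, in electronic energy at ωB97M-V/def2-TZVP//B3LYP-D3(BJ)/def2-SVP in the gas phase. Put zero-point energy into the count, and the same saddle point shows a barrier of 4.6 kcal/mol above the reactant at its lowest located minimum, in electronic energy with zero-point energy at ωB97M-V/def2-TZVP//B3LYP-D3(BJ)/def2-SVP in the gas phase. My next figure for this saddle point is a barrier of 4.1 kcal/mol above the reactant at its lowest located minimum, in enthalpy at ωB97M-V/def2-TZVP//B3LYP-D3(BJ)/def2-SVP in the gas phase. After that comes a barrier of 5.5 kcal/mol above the reactant at its lowest located minimum, in free energy (harmonic, 1 atm) at ωB97M-V/def2-TZVP//B3LYP-D3(BJ)/def2-SVP in the gas phase.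

The harmonic picture can be softened at its low end. The treatment of low modes after Grimme places each vibration's entropy between that of a harmonic oscillator and that of a free rotor, the softer the vibration the closer to the rotor, while zero-point energy and enthalpy stay harmonic. That treatment gives a barrier of 5.2 kcal/mol above the reactant at its lowest located minimum, in free energy (low modes after Grimme, 1 atm) at ωB97M-V/def2-TZVP//B3LYP-D3(BJ)/def2-SVP in the gas phase.

The standard state is the remaining thing to vary. The harmonic count gives a barrier of 5.5 kcal/mol above the reactant at its lowest located minimum, in free energy (harmonic, 1 M) at ωB97M-V/def2-TZVP//B3LYP-D3(BJ)/def2-SVP in the gas phase. The low-mode count gives a barrier of 5.2 kcal/mol above the reactant at its lowest located minimum, in free energy (low modes after Grimme, 1 M) at ωB97M-V/def2-TZVP//B3LYP-D3(BJ)/def2-SVP in the gas phase.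

Where does the step lead once the ring is shut? The step ends with a -54.2 kcal/mol reaction energy between the minima at the two ends of the path, in electronic energy at B3LYP-D3(BJ)/def2-SVP in the gas phase. The calculation finds a -60.4 kcal/mol reaction energy between the minima at the two ends of the path, in electronic energy at ωB97M-V/def2-TZVP//B3LYP-D3(BJ)/def2-SVP in the gas phase.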